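`CC[C:8](=[CH2:3])[CH2:9][B-:5](F)(F)[N+:7](C)=[CH2:2]`

How high is the barrier of this step on one set of geometries, and what does each further level of theory give for it?

The ring in which the bonds change at the saddle point has six atoms, C3, C2, N7, B5, C9 and C8, in a chair, and the step reads `CC[C:8](=[CH2:3])[CH2:9][B-:5](F)(F)[N+:7](C)=[CH2:2]>>CC[C:8]([CH2:3][CH2:2][N:7](C)[B:5](F)F)=[CH2:9]`. The step drawn here, read from left to right, is a transfer of the allyl group from boron to the imine carbon within the adduct of an allylborane with an imine, over a ring of six, giving an aminoborane.

In the reactant, B5 carries two fluorine atoms and is bonded to C9 and to N7. B5 bears the formal negative charge and N7 the formal positive charge. N7 is double-bonded to C2, and C8, which carries the ethyl group, is double-bonded to C3 and single-bonded to C9. Reading across the arrow, C3-C2 forms and C9-B5 breaks. C8-C9 rises to a double bond. C3-C8 drops to a single bond, and N7-C2 drops to a single bond. The product has no formal charges, and B5 in it has three neighbours: two fluorine atoms and N7.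

The saddle point and the minima on both sides were optimised at B3LYP-D3(BJ)/def2-SVP in the gas phase. Every other level in this answer is a single point on those geometries. How high is the barrier at the level of the geometry? What does each single point give for the barrier and for the reaction energy, and how large is the shift against the level of the geometry?

Unless something else is named, barriers are counted from the reactant at its lowest located minimum and given in electronic energy, in the gas phase, at B3LYP-D3(BJ)/def2-SVP. The calculation gives a barrier of 3.7 kcal/mol at B3LYP-D3(BJ)/def2-SVP in the gas phase, in electronic energy, above the reactant at its lowest located minimum. For the whole step, the same optimised structures carry a -23.5 kcal/mol reaction energy at B3LYP-D3(BJ)/def2-SVP in the gas phase, in electronic energy, between the reactant and the product, each at its lowest located minimum.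

The single points begin with the level whose name opens like that of the geometry's level. This single point yields a barrier of 4.3 kcal/mol at B3LYP/6-31G(d)//B3LYP-D3(BJ)/def2-SVP in the gas phase, in electronic energy, above the reactant at its lowest located minimum. For the whole step it yields a -24.8 kcal/mol reaction energy at B3LYP/6-31G(d)//B3LYP-D3(BJ)/def2-SVP in the gas phase, in electronic energy, between the reactant and the product, each at its lowest located minimum. From B3LYP-D3(BJ)/def2-SVP to B3LYP/6-31G(d)//B3LYP-D3(BJ)/def2-SVP the barrier, counted from the reactant at its lowest located minimum, moves by 0.6 kcal/mol: the two values count as about the same; both barriers are in electronic energy in the gas phase.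

Three single points remain, all under one functional name, and they differ in basis set. Which of them shares its basis set with the geometry's level? One does. Its calculation arrives at a barrier of 5.0 kcal/mol at ωB97X-D/def2-SVP//B3LYP-D3(BJ)/def2-SVP in the gas phase, in electronic energy, above the reactant at its lowest located minimum. Beside that barrier stands a -26.5 kcal/mol reaction energy at ωB97X-D/def2-SVP//B3LYP-D3(BJ)/def2-SVP in the gas phase, in electronic energy, between the reactant and the product, each at its lowest located minimum. From B3LYP-D3(BJ)/def2-SVP to ωB97X-D/def2-SVP//B3LYP-D3(BJ)/def2-SVP the barrier, counted from the reactant at its lowest located minimum, rises by 1.3 kcal/mol; both barriers are in electronic energy in the gas phase.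

The next single point has a basis set from the same family by name, and it comes to a barrier of 6.2 kcal/mol at ωB97X-D/def2-TZVP//B3LYP-D3(BJ)/def2-SVP in the gas phase, in electronic energy, above the reactant at its lowest located minimum. For the whole step there is a -26.4 kcal/mol reaction energy at ωB97X-D/def2-TZVP//B3LYP-D3(BJ)/def2-SVP in the gas phase, in electronic energy, between the reactant and the product, each at its lowest located minimum. From B3LYP-D3(BJ)/def2-SVP to ωB97X-D/def2-TZVP//B3LYP-D3(BJ)/def2-SVP the barrier, counted from the reactant at its lowest located minimum, rises by 2.5 kcal/mol; both barriers are in electronic energy in the gas phase.

The remaining single point has a basis set of another name, and it comes to a barrier of 6.2 kcal/mol at ωB97X-D/6-311+G(d,p)//B3LYP-D3(BJ)/def2-SVP in the gas phase, in electronic energy, above the reactant at its lowest located minimum. For the whole step there is a -24.9 kcal/mol reaction energy at ωB97X-D/6-311+G(d,p)//B3LYP-D3(BJ)/def2-SVP in the gas phase, in electronic energy, between the reactant and the product, each at its lowest located minimum. From B3LYP-D3(BJ)/def2-SVP to ωB97X-D/6-311+G(d,p)//B3LYP-D3(BJ)/def2-SVP the barrier, counted from the reactant at its lowest located minimum, rises by 2.5 kcal/mol; both barriers are in electronic energy in the gas phase.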